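What stays the same in both reactions is the alkyne, `C#CCCOC`, and the job it does. For the methyl member the reaction as drawn is `C/[N+:5]([CH2-:3])=[CH:6]\C.COCC[C:2]#[CH:7]>>COCC[C:2]1=[CH:7][CH2:3][N:5](C)[C@H:6]1C`. The other partner has the same three-atom chain in both reactions: C3 is a methylene end with a formal negative charge, N5 carries a formal positive charge and its own methyl group, and C6 is double-bonded to N5. The side chain with its ether oxygen sits on C2 in both. Two bonds form, C6-C2 and C3-C7, and a five-membered ring closes through N5. C6-N5 drops to a single bond, C2-C7 drops from a triple to a double bond, and the formal charges on C3 and N5 are gone.

One thing is changed: the group on C6. The methyl member starts from `[CH2-]/[N+](C)=C/C`, with a methyl group on that carbon, and the vinyl member starts from `C=C/C=[N+](/[CH2-])C`, with a vinyl group there. The new group sits directly on a reacting atom, one that gains a bond in this step.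

Two questions are open. What does the swap do to the barrier? And which new bond feels it: C6-C2, at the changed carbon, or C3-C7, at the other end of the chain?

Start with the barrier. Unless the sentence names something else, read every energy as electronic energy at ωB97M-V/def2-TZVP on geometries from B3LYP-D3(BJ)/def2-SVP in the gas phase and every barrier as measured from the separated molecules. In the calculation, from the vinyl member to the methyl member the barrier in electronic energy above the separated molecules at ωB97M-V/def2-TZVP//B3LYP-D3(BJ)/def2-SVP in the gas phase goes down by 3.0 kcal/mol, from 1.6 kcal/mol to -1.4 kcal/mol.

Now look inside each transition state, where the reacting atoms form a ring of five atoms. The bond orders are of Wiberg's kind, in the IAO basis, at B3LYP-D3(BJ)/def2-SVP. The transition state is early in both members.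

The changed group sits on C6. The bond to check now is C6-C2, the one built at that carbon. The two members are about the same in the C6-C2 distance and the share of its change in bond order that C6-C2 has made, all at the transition state.

Then comes C3-C7, at the other end of the chain. Here C3-C7 at the transition state of the methyl member, 2.55 Å, is longer than that bond at the transition state of the vinyl member, 2.35 Å, and the share of its change in bond order that C3-C7 has made at the transition state of the methyl member, 16%, is smaller than that at the transition state of the vinyl member, 24%.

Taking each member alone, the methyl member shows 2.58 Å for C6-C2 and 2.55 Å for C3-C7 at the transition state of the methyl member, and C3-C7 and C6-C2 are about equally far along at the transition state of the methyl member. In the vinyl member, C6-C2 at the transition state of the vinyl member, 2.60 Å, is longer than C3-C7, 2.35 Å.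

Where does each step end? Each ends at its own ring, `COCCC1=CCN(C)[C@H]1C` for the methyl member and `C=C[C@H]1C(CCOC)=CCN1C` for the vinyl member. The reaction energy in electronic energy between the separate, relaxed molecules of the two sides at ωB97M-V/def2-TZVP//B3LYP-D3(BJ)/def2-SVP in the gas phase for the vinyl member, -82.2 kcal/mol, is higher than that for the methyl member, -91.6 kcal/mol.

On a second look at the two barriers, the barrier in electronic energy above the separated molecules at B3LYP-D3(BJ)/def2-SVP in the gas phase for the vinyl member, -0.9 kcal/mol, is higher than that for the methyl member, -3.5 kcal/mol.

Does the C3-C7 distance at the transition state go along with the barrier in this pair?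

In this pair the lower barrier in electronic energy above the separated molecules at ωB97M-V/def2-TZVP//B3LYP-D3(BJ)/def2-SVP in the gas phase goes with the longer C3-C7 distance at the transition state.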